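Can you walk me along this reaction, `[H]/[O+]=[CH:3]/[NH:2]/[CH:9]=C(/[O-])C[CH3:1]>>O=C1C[CH2:1][CH:3](O)[NH:2][CH2:9]1`?

Gladly. Begin with the left side as drawn, and read it atom by atom. C3 is a carbon with one hydrogen, doubly bonded to an oxygen that holds a hydrogen and a formal plus charge. N2 stands next to C3 and carries a hydrogen of its own. On the other side of N2 comes C9, doubly bonded to a carbon that bears an oxygen with a formal minus charge. That same carbon carries an ethyl group, and C1 is the terminal carbon of this group, a methyl carbon with H1 among its three hydrogens. The drawn molecule is an open chain, with formal charges on both oxygens.

The right side is a six-membered ring holding one nitrogen, with a carbonyl group and a hydroxyl group on it. In that ring C3 bears the hydroxyl group and stands between N2 and C1, while C9 stands between N2 and the carbonyl carbon, with the former H1 now on C9. Comparing the two drawings gives the bonds in question: C9-H1 forms, C3-C1 is a new bond that closes the ring, and C1-H1 breaks. So H1 moves from C1 to C9, and C1 ends up bonded to C3.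

Now to the path. For all that comes, unless something else is named, an energy here is an electronic energy at B3LYP-D3(BJ)/def2-SVP in the gas phase, and a barrier is counted from the minimum at the reactant end of the path. Likewise, by bond order is meant the Wiberg bond order in the IAO basis, by charge the IAO charge.

Look at where H1, C1, C9 and C3 stand. 2% into the stretch of the path in which the bonds change, the electronic energy at B3LYP-D3(BJ)/def2-SVP in the gas phase stands at 24.0 kcal/mol above the minimum at the reactant end of the path; C9-H1 is 1.89 Å long (bond order 0.06), C3-C1 is 2.69 Å long (0.03), C1-H1 is 1.10 Å long (0.89).

How high does the path go? The calculation finds a 47.9 kcal/mol barrier in electronic energy above the minimum at the reactant end of the path at B3LYP-D3(BJ)/def2-SVP in the gas phase. Beside it stands a 46.2 kcal/mol barrier in electronic energy above the minimum at the reactant end of the path at ωB97M-V/def2-TZVP//B3LYP-D3(BJ)/def2-SVP in the gas phase.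

And where does the transition state lie? The transition state comes at 23% of the stretch of the path in which the bonds change, and judged by how far the bond changes have come, the transition state is central. The path runs in one stage.

Next, look again at C3 and C1, and at the former H1 on C9. 75% into the stretch of the path in which the bonds change, the electronic energy at B3LYP-D3(BJ)/def2-SVP in the gas phase stands at 19.0 kcal/mol above the minimum at the reactant end of the path; C9-H1 is 1.11 Å long (bond order 0.92), C3-C1 is 2.22 Å long (0.71), C1-H1 is 2.43 Å long (0.01). The point at 75% of that stretch is not the path's end: its energy stands 54.2 kcal/mol above the minimum at the product end of the path. The step has a reaction energy in electronic energy between the minima at the two ends of the path at B3LYP-D3(BJ)/def2-SVP in the gas phase that comes to -35.2 kcal/mol. B3LYP-D3(BJ)/def2-SVP puts this step's reaction energy too high: on the same geometries ωB97M-V/def2-TZVP gives -45.8 kcal/mol.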